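What has to be made and what has to be broken in `[BH3-:3][NH3+:4].Cc1ccc([N:1]=[CH2:7])cc1>>[BH2:3][NH2:4].Cc1ccc([NH:1][CH3:7])cc1`?

Start with the labels: H4-N1 and H3-C7 are the bonds to make, H4-N4 and B3-H3 the bonds to break. As drawn, from left to right, this step is a transfer of two hydrogens from an amine borane to an imine. On the left stands `[BH3-:3][NH3+:4]`, where B3 carries three hydrogens and a formal negative charge, N4 carries three hydrogens and a formal positive charge, and H3 and H4 are one hydrogen from each of those atoms. Beside it stands the imine `[CH2:7]=[N:1]c1ccc(C)cc1`: C7 is a methylene end, joined by a double bond to N1, and N1 is also bonded to a benzene ring with a methyl group para to it. H4 passes from N4 to N1, and H3 passes from B3 to C7. C7-N1 drops to a single bond. On the right stand two molecules. In `[BH2:3][NH2:4]`, B3 and N4 each keep two hydrogens, and neither atom has a formal charge. In `[CH3:7][NH:1]c1ccc(C)cc1`, N1 bears the former H4, C7 and the ring, and C7 is now a methyl group whose three hydrogens include H3.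

All energies are electronic energies in the gas phase; by reaction energy is meant the difference between the separate, relaxed molecules of the two sides; the two levels differ in how the energy is computed, not in the structures: the geometries are those of B3LYP-D3(BJ)/def2-SVP. At M06-2X/def2-TZVP this step's reaction energy is -35.6 kcal/mol; at ωB97M-V/def2-TZVP it is -34.2 kcal/mol; the shift is +1.4 kcal/mol. For this class (127 counted steps), the same change of level shifts the reaction energy by +1.2 kcal/mol in the median, by +0.8 kcal/mol to +1.6 kcal/mol in eight of ten; this step, one of those counted, lies inside that span. Given a further step of the class, add 1.2 kcal/mol to its reaction energy at M06-2X/def2-TZVP to estimate the one at ωB97M-V/def2-TZVP; 0.4 kcal/mol is the margin, as far as that span reaches from the median; what the margin covers is the shift's spread among the counted steps, not the error of either level. This step by the rule: -35.6 kcal/mol plus 1.2 kcal/mol comes to -34.4 kcal/mol, where ωB97M-V/def2-TZVP gives -34.2 kcal/mol; the difference, 0.2 kcal/mol, is inside the margin.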